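`CC[N:9]=[N+:6]=[N-:1].FC(F)(F)OC[C:7]#[CH:3]>>CC[n:9]1[n:6][n:1][c:7](COC(F)(F)F)[cH:3]1`

`CC[N:9]=[N+:6]=[N-:1].C1COC(C[C:7]#[CH:3])O1>>CC[n:9]1[n:6][n:1][c:7](CC2OCCO2)[cH:3]1`

Read from left to right, both reactions drawn here are of one class: each is a 1,3-dipolar cycloaddition of an azide to an alkyne.

Same in both: the azide is ethyl azide, with the ethyl group on N9, N6 in the middle of the chain and N1 at its open end. Also the same: the alkyne is terminal, with C3 carrying a hydrogen and C7 carrying a methylene. Two bonds form, N9-C3 and N1-C7, and nothing is drawn as breaking: the atoms already bonded to each other stay bonded. C3-C7 starts as a triple bond and ends up inside a ring. What differs is the group on that methylene. In the trifluoromethoxy member it is an oxygen bearing a carbon with three fluorines. In the 1,3-dioxolan-2-yl member it is a five-membered ring of three carbons and two oxygens, attached through the carbon between the two oxygens. Either way the changed group stands on neither C3 nor C7: the methylene lies between it and C7, so it is one atom removed from an atom that gains a bond. Each product is a triazole, a ring of the five atoms N9, N6, N1, C7 and C3, with ethyl on N9, hydrogen on C3, and the methylene with its group on C7.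

Gaps of 1.0 kcal/mol or less are left uncalled; no structure is optimised anew for either level: the geometries are those of B3LYP-D3(BJ)/def2-SVP; the zero of both barriers is the separated molecules; the barriers are given in electronic energy, in the gas phase.

At B3LYP-D3(BJ)/def2-SVP the calculation gives 11.1 kcal/mol for the trifluoromethoxy member and 14.7 kcal/mol for the 1,3-dioxolan-2-yl member: the trifluoromethoxy member has the lower barrier, by 3.6 kcal/mol.

At ωB97M-V/def2-TZVP one finds a barrier of 16.6 kcal/mol for the trifluoromethoxy member and of 20.0 kcal/mol for the 1,3-dioxolan-2-yl member: the two lie 3.4 kcal/mol apart, and the trifluoromethoxy member has the lower barrier.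

Between B3LYP-D3(BJ)/def2-SVP and ωB97M-V/def2-TZVP the two barriers move by +5.5 kcal/mol (the trifluoromethoxy member) and +5.3 kcal/mol (the 1,3-dioxolan-2-yl member); taken as the 1,3-dioxolan-2-yl member's barrier less the trifluoromethoxy member's, the gap is +3.6 kcal/mol at B3LYP-D3(BJ)/def2-SVP and +3.4 kcal/mol at ωB97M-V/def2-TZVP, a move of 0.2 kcal/mol.

With 510 pairs of 385 reactions of this class counted, a barrier's move has a median size of 6.0 kcal/mol, a gap's move one of 0.3 kcal/mol, and eight of ten gaps move by no more than 0.7 kcal/mol; counted over the 267 pairs whose gap is called at B3LYP-D3(BJ)/def2-SVP: the same order at ωB97M-V/def2-TZVP in 231, the other order in 1, too close to call in 35; this pair is one of those counted.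

Turning to a further pair of the class, carry the gap over from B3LYP-D3(BJ)/def2-SVP to ωB97M-V/def2-TZVP unchanged and allow 0.7 kcal/mol, which covers eight cases of ten; against a gap's 0.3 kcal/mol, a barrier's own median move is 6.0 kcal/mol: twice as much or more; what is counted is what the change of level does to a pair's gap, not the error of either level.

This pair's own move of the gap, 0.2 kcal/mol, lies within the 0.7 kcal/mol that covers eight cases of ten; the pair's order holds: the trifluoromethoxy member has the lower barrier at B3LYP-D3(BJ)/def2-SVP and at ωB97M-V/def2-TZVP.

How often such an estimate holds was counted on some computed cases of the class; for further cases it may hold less often.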